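`COc1cccc([S@@:3](=O)[O:7][CH2:4][CH:6]=[CH2:1])c1>>COc1cccc([S:3](=O)([CH2:1][CH:6]=[CH2:4])=[O:7])c1`

`C[S@:3](=O)[O:7][CH2:4][CH:6]=[CH2:1]>>C[S:3](=O)([CH2:1][CH:6]=[CH2:4])=[O:7]`

Taken from left to right as drawn, each of the two reactions is a [2,3] rearrangement of an allyl sulfinate to an allyl sulfone.

The two structures differ at a single place: the group on S3, which is a 3-methoxyphenyl group in the 3-methoxyphenyl member and a methyl group in the methyl member. On the left-hand side of each reaction stands the allyl sulfinate, with the allyl chain C4, C6, C1 attached through C4 to O7, and O7 attached to S3. On the right-hand side stands the allyl sulfone, in which S3 carries two doubly bonded oxygens, O7 among them, and the allyl chain is attached through C1. In both members C1-S3 forms and C4-O7 is lost. C6-C4 rises to a double bond, C1-C6 drops to a single bond, and O7-S3 rises to a double bond. On both sides of both reactions, the changed group is bonded directly to S3, an atom whose bonds change: through the methyl carbon in the methyl member, and through a ring carbon in the 3-methoxyphenyl member. The methoxy group of the 3-methoxyphenyl member stands further off, meta to that ring carbon.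

Reaction energies are ranked with their signs, the more negative being the lower, and not ranked at 1.0 kcal/mol or less apart; the four numbers rest on the structures optimised at B3LYP-D3(BJ)/def2-SVP; what is compared throughout is the electronic reaction energy in the gas phase; either member's reaction energy is a difference between the reactant and the product, each at its lowest located minimum: right-hand side less left-hand side.

At B3LYP-D3(BJ)/def2-SVP the reaction energy of the 3-methoxyphenyl member is 1.4 kcal/mol and that of the methyl member 2.5 kcal/mol; the difference comes to 1.1 kcal/mol, and the lower value belongs to the 3-methoxyphenyl member.

At B3LYP-D3(BJ)/def2-TZVP the 3-methoxyphenyl member shows a reaction energy of -12.3 kcal/mol, the methyl member one of -12.7 kcal/mol; the two differ by 0.4 kcal/mol: too close to call.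

Subtracting the 3-methoxyphenyl member's reaction energy from the methyl member's gives the energy of a formal exchange: the methyl member's reaction forwards, the 3-methoxyphenyl member's backwards.

The shifts from B3LYP-D3(BJ)/def2-SVP to B3LYP-D3(BJ)/def2-TZVP are -13.7 kcal/mol (the 3-methoxyphenyl member) and -15.2 kcal/mol (the methyl member); that takes the difference from +1.1 kcal/mol to -0.4 kcal/mol: a change of 1.5 kcal/mol.

The count for this class covers 98 pairs built from 66 reactions: signs aside, the median is 14.0 kcal/mol for a reaction energy's shift and 0.4 kcal/mol for a difference's change, and 0.8 kcal/mol bounds the change in eight pairs out of ten; a lower member is named at B3LYP-D3(BJ)/def2-SVP in 62 pairs; at B3LYP-D3(BJ)/def2-TZVP that member stays lower in 54, gives way in none, and the call is too close in 8; the pairs counted for the class include this pair.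

Given a further pair from this class, the difference at B3LYP-D3(BJ)/def2-SVP is kept as the estimate at B3LYP-D3(BJ)/def2-TZVP, with 0.8 kcal/mol either way covering eight cases out of ten; in 54 of the 62 ranked pairs the lower member stays the same; for a single reaction energy the median shift is 14.0 kcal/mol: at least twice a difference's 0.4 kcal/mol; the counts compare one setting with the other and give no verdict on either level.

This pair's own difference changes by 1.5 kcal/mol between the two settings, outside the rule's 0.8 kcal/mol; at B3LYP-D3(BJ)/def2-SVP the lower reaction energy belongs to the 3-methoxyphenyl member; at B3LYP-D3(BJ)/def2-TZVP the call is too close.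

How often such an estimate holds was counted on some computed cases of the class; for further cases it may hold less often.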